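Across the reaction `C/[N:8]=[CH:1]/[CH-:9][N+:6]#[C:5]c1cccc(C(F)(F)F)c1>>C[n:8]1[cH:1][cH:9][n:6][c:5]1-c1cccc(C(F)(F)F)c1`, one bond has to be made, C5-N8, and none has to be broken. The step drawn here, read from left to right, is a ring closure of a C-imidoyl nitrile ylide to an imidazole. The reactant is an open chain that runs from N8 through C1, C9 and N6 to C5, with a formal negative charge on C9 and a formal positive charge on N6. N8 is joined to C1 by a double bond and carries a methyl group, which the drawing places across that double bond from C9. C1 and C9 each carry one hydrogen. N6 and C5 are joined by a triple bond, and C5 carries a phenyl ring with a trifluoromethyl group meta to C5. The product is a neutral imidazole with a five-membered ring. The new C5-N8 bond joins the two ends of the chain. In a Kekulé drawing of the imidazole, C1-N8 drops to a single bond, C9-C1 rises to a double bond and C5-N6 drops to a double bond. The formal charges on C9 and N6 are gone on the product side. The methyl group on N8 and the phenyl ring on C5 now stand on adjacent ring atoms. The geometries, the harmonic frequencies and the energies all come from one level, B3LYP-D3(BJ)/def2-SVP in the gas phase; both reaction energies are differences between the reactant and the product, each at its lowest located minimum, product side less reactant side; throughout this class one molecule becomes another. This step has an electronic reaction energy of -59.1 kcal/mol; with zero-point energy it stands at -56.0 kcal/mol: a correction of +3.1 kcal/mol. The correction is a change in zero-point energy, the energy that every vibration keeps even at absolute zero: as many molecules leave as entered, and what changes is how stiff the vibrations are. Whatever the class, over 17,607 computed steps in which one molecule becomes another, the largest with 26 non-hydrogen atoms, the corrections centre on a median of 0.0 kcal/mol, with four in five between -0.9 kcal/mol and +1.9 kcal/mol; so the rule by the count of molecules reads, for a step of no known class: its electronic reaction energy unchanged, with 1.9 kcal/mol as the margin. Counting this class alone, 77 steps give a median correction of +3.0 kcal/mol, four in five between +2.7 kcal/mol and +3.3 kcal/mol; the step told here stands inside that range. To estimate the reaction energy with zero-point energy of a further step of this class, add 3.0 kcal/mol to its electronic reaction energy and allow a margin of 0.3 kcal/mol, that range's farthest reach from its median, which covers at least four in five of the counted steps; what the margin covers is the correction's spread, not the error of a reaction energy. Here the rule by the count of molecules leaves -59.1 kcal/mol as it stands, and the calculation gives -56.0 kcal/mol: a gap of 3.1 kcal/mol, outside that rule's margin of 1.9 kcal/mol. With the class's median instead, -59.1 kcal/mol plus 3.0 kcal/mol makes -56.1 kcal/mol, 0.1 kcal/mol away from the computed -56.0 kcal/mol, inside the class's margin of 0.3 kcal/mol; here the class's rule comes nearer. This step's electronic reaction energy is better taken from ωB97M-V/def2-TZVP, which on the same geometries gives -66.9 kcal/mol.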